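Start with the groups that sit at the reacting atoms, in the reaction as drawn: `C[O:3][CH2:4][C@@:8](C)(N)[CH2:2]N>>C[O:3][C@@:8](C)(N)[CH2:4][CH2:2]N`. A carbon-carbon bond forms, a carbon-oxygen bond forms, a carbon-carbon bond breaks and a carbon-oxygen bond breaks: this step and the other members of its class, steps that start from one molecule, taken from two public data sets and computed anew, share this pattern of bonds. Of a structure only the changing bonds, and which of them have an atom in common, decide on membership; 10 non-hydrogen atoms is the largest member's size. The reactant is an open-chain ether with two amino groups, and it has neither a ring nor a double bond. O3 carries a methyl group and is joined to C4, a methylene carbon. C4 links the oxygen to C8, a quaternary carbon bearing a methyl group, an amino group, C4 and C2. With four different groups on it, C8 is a stereocentre. C2 is a second methylene carbon and carries the other amino group. The oxygen and the C2 methylene therefore stand on neighbouring carbons, O3 on C4 and C2 on C8, and the step exchanges them. C4-O3 breaks and C8-C2 breaks; C8-O3 forms and C4-C2 forms. At the saddle point the reacting atoms O3, C4, C2 and C8 form a ring of four atoms. In the product, C8 bears the methoxy oxygen on the same carbon as its amino group, and C4 and C2 make up a two-carbon bridge from C8 to the amino group on C2. In this class one molecule passes through the saddle point; its barriers here are measured from the minimum at the reactant end of the path, at B3LYP-D3(BJ)/def2-SVP, gas phase, on that level's own geometries and harmonic frequencies. The zero-point energy is the vibrational energy left at absolute zero; the saddle point's share less the starting point's is added to the electronic barrier. This step has an electronic barrier of 82.7 kcal/mol; with zero-point energy it stands at 77.7 kcal/mol: a correction of -5.0 kcal/mol. In the 92 steps counted for this class the median correction is -4.3 kcal/mol, four in five from -5.2 kcal/mol to -3.1 kcal/mol; this step's correction lies inside that range. A margin of 1.2 kcal/mol around the electronic barrier less 4.3 kcal/mol took in at least four in five of these steps: keep it for a further step. Applied here the rule yields 78.4 kcal/mol, the calculation 77.7 kcal/mol; that leaves 0.7 kcal/mol, which is inside the margin.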